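Which bonds have to be made and which have to be broken in `C[C:3]#[N+:1][O-:9].COc1ccc(C[C:2]#[CH:7])cc1>>COc1ccc(C[c:2]2[c:3](C)[n:1][o:9][cH:7]2)cc1`? As drawn, from left to right, this step is a 1,3-dipolar cycloaddition of a nitrile oxide to an alkyne.

You have to make two bonds, C3-C2 and O9-C7. And what has to break outright? Nothing does: every atom on the left reappears on the right.

Now take the molecules in turn. Look at `C[C:3]#[N+:1][O-:9]`, the nitrile oxide. It offers you a chain of three atoms: C3, N1 and O9. C3 is joined to N1 by a triple bond and also bears a methyl group. N1 carries a formal positive charge, and O9 a formal negative charge.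

What does the partner bring? In `COc1ccc(C[C:2]#[CH:7])cc1` you find a terminal alkyne, with a triple bond between C2 and C7. C7 bears a hydrogen. C2 bears a methylene group, and that methylene group leads to a benzene ring with a methoxy group in the para position.

Which end of the alkyne meets which end of the chain? As drawn, C2, the carbon with the methylene group, bonds to C3, and C7, the carbon with the hydrogen, bonds to O9. C3-N1 and C2-C7 are triple bonds on the left and ring bonds on the right, so each loses bond order. At the saddle point, the reacting atoms form a ring of five atoms.

What is new on the right? You now have an isoxazole, a ring of five atoms in which C3 bears the methyl group, C2 the methylene group and C7 its hydrogen.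

Barriers from the separated molecules, in electronic energy, in the gas phase, on geometries optimised at B3LYP-D3(BJ)/def2-SVP. 10.5 kcal/mol at B3LYP-D3(BJ)/def2-SVP, 13.1 kcal/mol at B3LYP-D3(BJ)/def2-TZVP: this step's barrier moves by +2.6 kcal/mol between the two. Over 117 steps of the class, computed alike, that change has a median of +2.8 kcal/mol; its middle eight tenths run from +2.1 kcal/mol to +3.7 kcal/mol: this step lies inside that span. The barrier at B3LYP-D3(BJ)/def2-SVP with the class's median added came within 0.9 kcal/mol of the barrier at B3LYP-D3(BJ)/def2-TZVP in eight of ten or more of these steps: allow for as much on a next step of the class. For this step too the sum came within the allowance: 13.3 kcal/mol, 0.2 kcal/mol from its barrier at B3LYP-D3(BJ)/def2-TZVP; taken as it is, the barrier at B3LYP-D3(BJ)/def2-SVP misses that at B3LYP-D3(BJ)/def2-TZVP by 2.6 kcal/mol; this step is itself among the 117 steps counted.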